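`CO[C:6]1=[C:8](OC)[C@@H:7](c2ccco2)[C:5]1=O`

Two methoxy groups sit on the ring alkene carbons C6 and C8, a furan ring and a hydrogen sit on the saturated ring carbon C7, and a carbonyl oxygen sits on C5, in the reaction `CO[C:6]1=[C:8](OC)[C@@H:7](c2ccco2)[C:5]1=O>>CO[C:6](/[C:8](OC)=[CH:7]\c1ccco1)=[C:5]=O`.

As drawn, from left to right, this step is an electrocyclic ring opening of a cyclobutenone to a vinylketene.

The reactant `CO[C:6]1=[C:8](OC)[C@@H:7](c2ccco2)[C:5]1=O` has four ring atoms, joined in the order C5, C6, C8, C7 and back to C5. C6 and C8 share the ring double bond, and each bears one methoxy group through its oxygen. C5 lies between C6 and C7 and holds the carbonyl oxygen as its one substituent outside the ring. C7 lies between C8 and C5. It carries the hydrogen and the furan ring, which is joined through the furan carbon next to the furan oxygen, and it is the one stereocentre of the molecule as drawn. The furan ring and the methoxy groups hold none of the bonds that change. The changes fall on the four ring atoms. The C5-C7 bond breaks, and the ring is open. The C5-C6 bond rises to a double bond, the C8-C7 bond rises to a double bond, and the C6-C8 bond drops to a single bond. In the open-chain product `CO[C:6](=[C:5]=O)/[C:8](=[CH:7]\c1ccco1)OC`, C5 bears two double bonds, one to C6 and one to oxygen, which make up the ketene unit. C7 is now an alkene carbon and no stereocentre, with its hydrogen and furan ring on the new double bond to C8.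

Counted from the minimum at the reactant end of the path; in this class one molecule passes through the saddle point; all at B3LYP-D3(BJ)/def2-SVP in the gas phase, the geometries and harmonic frequencies too. Vibrations keep half a quantum each even at absolute zero: the zero-point energy; its change on the way to the saddle point goes into the barrier. The barrier goes from 25.5 kcal/mol in electronic energy to 23.8 kcal/mol with zero-point energy: by -1.7 kcal/mol. In the 96 reactions counted for this class the median correction is -1.6 kcal/mol, four in five from -1.8 kcal/mol to -1.4 kcal/mol. A margin of 0.2 kcal/mol around the electronic barrier less 1.6 kcal/mol took in at least four in five of these reactions: keep it for a further reaction. 25.5 kcal/mol less 1.6 kcal/mol leaves 23.9 kcal/mol; computed: 23.8 kcal/mol; the gap, 0.1 kcal/mol, lies inside the margin.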